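Look at the step as drawn, `C[C@@:2]12[N:10]=[N:7][C@@H:9]([N:3]=[N:11]1)[C:1](CO)=[C:5]2C>>C[c:2]1[n:10][n:7][cH:9][c:1](CO)[c:5]1C.[N:3]#[N:11]`, and read off what sits on the reacting atoms. C2 carries a methyl group and is joined to N10, N11 and C5. C9 carries a hydrogen and is joined to N7, N3 and C1. You will find a second methyl group on C5 and a hydroxymethyl group on C1, and those two carbons share a double bond. Which bonds must go? C2-N11 and N3-C9 break, so N3 and N11 leave as dinitrogen, while N10 and N7 stay in the ring. The ring product is six-membered, and it carries both methyl groups and the hydroxymethyl group. The step drawn here, read from left to right, is a retro-Diels-Alder loss of dinitrogen from the bicyclic adduct of an azine and an alkyne.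

What might you expect from these structures alone? The forecaster reasoned that the new triple bond and the new ring should ease the climb. The forecaster thought that partial radical or cationic character would gather on the bridgehead carbons as the bonds stretched. It reasoned that C2, with its methyl group, should tolerate this better than C9, so C2-N11 would lengthen first and N3-C9 would follow. The forecaster judged that so strongly favourable a step should have an early transition state. It expected one stage, with a single saddle and no intermediate.

Now follow the path. Unless something else is named, an energy here is an electronic energy at B3LYP-D3(BJ)/def2-SVP in the gas phase and a barrier is counted from the minimum at the reactant end of the path. Bond orders are Wiberg bond orders in the IAO basis and charges are IAO charges. Keep your eye on C2-N11 and N3-C9: once 2% of the stretch of the path in which the bonds change lies behind, the electronic energy at B3LYP-D3(BJ)/def2-SVP in the gas phase has come to 0.5 kcal/mol above the minimum at the reactant end of the path; C2-N11 measures 1.58 Å (bond order 0.83), N3-C9 measures 1.56 Å (0.86).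

Where does the transition state lie? The transition state lies at 14% of the stretch of the path in which the bonds change. The blind forecast that the transition state would be early holds: at the transition state the two breaking bonds stand, on average, at 23% of their change in bond order; under 40% counts as early and over 60% as late, so it is early; the per cent of the stretch measures something else, the place on the way.

How high is the saddle? The calculation gives a barrier of 2.0 kcal/mol in electronic energy above the minimum at the reactant end of the path at ωB97M-V/def2-TZVP//B3LYP-D3(BJ)/def2-SVP in the gas phase. Beside it stands a barrier of 1.2 kcal/mol in electronic energy above the minimum at the reactant end of the path at B3LYP-D3(BJ)/def2-SVP in the gas phase. The blind forecast of 15.0 kcal/mol for the barrier in electronic energy above the minimum at the reactant end of the path at B3LYP-D3(BJ)/def2-SVP in the gas phase came out 13.8 kcal/mol too high.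

And do C2-N11 and N3-C9 change one after the other? The blind forecast that C2-N11 would change before N3-C9 along the path does not hold: along the path C2-N11 and N3-C9 change together. C2-N11 reaches half of its change at 32% of the stretch of the path in which the bonds change, and N3-C9 reaches half of its change at 33% of that stretch.

Now the shape of the path. The blind forecast that the path would run in one stage holds: the path runs in one stage.

Look again at C2-N11 and N3-C9: once 73% of the stretch of the path in which the bonds change lies behind, the electronic energy at B3LYP-D3(BJ)/def2-SVP in the gas phase has come to 30.8 kcal/mol below the minimum at the reactant end of the path; C2-N11 measures 2.22 Å (bond order 0.11), N3-C9 measures 2.23 Å (0.12). From the point at 73% of that stretch the energy has 31.3 kcal/mol yet to fall to the minimum at the product end of the path. The step as a whole carries a reaction energy of -62.1 kcal/mol in electronic energy between the minima at the two ends of the path at B3LYP-D3(BJ)/def2-SVP in the gas phase.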